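A trimethylsilyl group on one oxygen and a pyridine ring on the carbonyl carbon are what catch the eye in the reaction as drawn, `C[Si:9](C)(C)[O:2]/[CH:5]=[CH:8]\[C:4](c1ccccn1)=[O:3]>>C[Si:9](C)(C)[O:3]/[C:4](c1ccccn1)=[CH:8]\[CH:5]=[O:2]`. As drawn, from left to right, this step is a 1,5-shift of a silyl group between the two oxygens of a silyl enol ether of a 1,3-dicarbonyl compound. Si9 carries three methyl groups and is bonded to O2 in the reactant. O2 sits on C5, an alkene carbon that also bears one hydrogen. C5 is doubly bonded to C8, which bears one hydrogen of its own. C8 is joined by a single bond to C4, the ketone carbon, and C4 is doubly bonded to O3. The third substituent on C4 is the pyridine ring, a six-membered ring attached through the carbon next to its nitrogen. The double bond between C5 and C8 is drawn cis, with O2 and C4 on the same side of it. The chain O2, C5, C8, C4, O3 has five atoms and an oxygen at each end. Six bonds change along this chain and to the silicon. O2-Si9 breaks and O3-Si9 forms. C5-O2 rises to a double bond and C8-C5 drops to a single bond. C4-C8 rises to a double bond and O3-C4 drops to a single bond. The methyl groups and the pyridine ring carry no bond change. In the product, C4 bears the silylated O3, the pyridine ring and a double bond to C8, while C5 has become an aldehyde carbon, with its hydrogen and a double bond to O2. The new double bond is drawn with O3 and C5 on the same side. On geometries from B3LYP-D3(BJ)/def2-SVP throughout: electronic energies in the gas phase, with barriers from the reactant at its lowest located minimum. 12.3 kcal/mol at B3LYP/def2-SVP, 11.1 kcal/mol at B3LYP-D3(BJ)/def2-SVP: this step's barrier moves by -1.2 kcal/mol between the two. Among the 96 steps of its class computed alike the median move is -0.3 kcal/mol; between -0.8 kcal/mol and +0.4 kcal/mol lie eight of ten: this step lies under the lower end of that span. Between B3LYP/def2-SVP and B3LYP-D3(BJ)/def2-SVP the class's median move is small, -0.3 kcal/mol: on a next step of this class computed alike it is the allowance that counts: 0.7 kcal/mol around the barrier at B3LYP/def2-SVP with the median added, as in eight of ten or more of these steps. On this step itself 12.3 kcal/mol with the median added gives 12.0 kcal/mol, 0.9 kcal/mol from the 11.1 kcal/mol at B3LYP-D3(BJ)/def2-SVP: outside that allowance; without the median added the miss is 1.2 kcal/mol; this step is one of the 96 steps counted.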